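Question: which bonds change as the nitrile imine passes to the azine, and how does the reaction energy of this step come out? The groups at the reacting atoms can be read off `C[C:4]([CH3:8])=[C:6](C)[N-:10][N+:1]#[C:3]c1cccc(Cl)c1>>C[C:4](=[CH2:8])/[C:6](C)=[N:10]\[N:1]=[CH:3]\c1cccc(Cl)c1`. A chlorophenyl ring, its chlorine meta to the point of attachment, sits on the reacting carbon C3, and the reacting methyl carbon C8 stands on C4 beside a further methyl group, with one more methyl group on C6. As drawn, from left to right, this step is a [1,6] shift of hydrogen from a methyl group, cis to the dipole on the far carbon of the vinyl group, to the nitrile carbon of an N-vinyl nitrile imine, giving an azine. This shift is one of two rival steps of this nitrile imine, and this calculation does not show it to beat the other, ring closure to a 4H-pyrazole.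

The left side is the nitrile imine `C[C:4]([CH3:8])=[C:6](C)[N-:10][N+:1]#[C:3]c1cccc(Cl)c1`: N1 carries a formal plus charge and N10 a formal minus charge, N1-C3 is drawn as a triple bond, and C4-C6 is drawn as a double bond. The right side is the azine `[CH2:8]=[C:4](C)/[C:6](C)=[N:10]\[N:1]=[CH:3]\c1cccc(Cl)c1`, drawn with no formal charges. The new bond on the product side is H8-C3, between the hydrogen H8 and the nitrile carbon. The bond that is gone is H8-C8, which leaves C8 as a methylene end. C8 and C3 stand at the two ends of a chain of six atoms, running C8, C4, C6, N10, N1, C3, and the drawn bonds along that chain rearrange in the same step. C8-C4 rises to a double bond. C4-C6 drops to a single bond. C6-N10 rises to a double bond. N1-C3 is drawn as a double bond on the product side.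

The level is B3LYP-D3(BJ)/def2-SVP in the gas phase, for geometries and harmonic frequencies too; both reaction energies are taken between the reactant and the product, each at its lowest located minimum, the reactant side's energy being taken off the product side's; in this class one molecule becomes another; each species counts as an ideal gas at 1 atm, 298.15 K; what is called the entropy term is minus the temperature times the change of entropy: plus where entropy is lost, minus where it is gained. This step's reaction energy: -21.5 kcal/mol in electronic energy, -19.5 kcal/mol in free energy; the correction is +2.0 kcal/mol. The number of molecules stays the same, so translation and nearly all rotation carry over: the entropy term alone comes to +1.9 kcal/mol; zero-point energy and thermal enthalpy make up the other +0.1 kcal/mol of the correction. For the 17,607 computed steps of whatever class in which one molecule becomes another, the largest with 26 non-hydrogen atoms, the median correction is +0.1 kcal/mol, four in five from -1.6 kcal/mol to +3.1 kcal/mol; for any such step of a class not counted here the rule by the count of molecules lets the electronic reaction energy stand as the estimate; margin 3.0 kcal/mol. Taken by itself, this class has 99 counted steps with a median correction of +1.4 kcal/mol, and +0.6 kcal/mol to +2.5 kcal/mol holds four in five; the step told here stands inside that range. On a further step of the class the estimate of the reaction energy in free energy is its electronic reaction energy plus 1.4 kcal/mol, with a margin of 1.1 kcal/mol (how far that range reaches from its median: at least four in five of the counted steps stay within that margin); it is the correction's spread that the margin measures: how accurate the reaction energy is at this level is another matter; a class whose margin is over half of its median (1.1 kcal/mol on 1.4 kcal/mol) settles the correction's sign in four cases of five and leaves its size between +0.6 kcal/mol and +2.5 kcal/mol: the sign carries over, the amount does not. This step by the count of molecules: -21.5 kcal/mol unchanged, against -19.5 kcal/mol from the calculation, a gap of 2.0 kcal/mol, inside the count's margin of 3.0 kcal/mol. By the class's rule the estimate is -21.5 kcal/mol plus 1.4 kcal/mol, or -20.1 kcal/mol: a gap of 0.6 kcal/mol to the computed -19.5 kcal/mol, inside that rule's margin of 1.1 kcal/mol; here the class's rule comes nearer. On the same geometries the more reliable ωB97M-V/def2-TZVP gives this step an electronic reaction energy of -30.4 kcal/mol.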